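`O[C:5]([c:4]1n(Cc2cc(F)ccc2F)c2ccc(Cl)[cH:7][c:11]2[c:6]1-[c:1]1[cH:2]ccc[c:3]1[OH:10])=[O:8]`

I see an indole and a phenol ring, joined by the single bond C6-C1. `O[C:5]([c:4]1n(Cc2cc(F)ccc2F)c2ccc(Cl)[cH:7][c:11]2[c:6]1-[c:1]1[cH:2]ccc[c:3]1[OH:10])=[O:8]` C6 and C4 both belong to the five-membered ring of the indole. C4 holds a carboxylic acid, with C5 as its carbon, and that carbon also bears O8. The indole nitrogen sits beside C4 and carries a benzyl group whose ring holds two fluorines. The benzene part of the indole holds a chlorine, and the carbon between the chlorine and C11 bears H7. Bonds stay as drawn from one end of the path to the other, and I only follow a turn.

What happens here is the passage of two linked aromatic rings through a common plane. I keep my eye on C6-C1 as the axis. Both energies and geometries were taken from a neural network potential named OrbMol v2. I list the neighbours of the axis now. Of the four atoms beside the axis, C11 belongs to a fused ring, C4 bears an acyl carbon, C2 bears a hydrogen and C3 bears a hydroxy group. Going through the plane brings C4 past C2 and C11 past C3.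

I have questions. How far does the turn go at the saddle point? Which atoms meet on each edge? Does the axis stretch, and does the angle at C6 give way? Does the acid group stay still? What does the passage cost, and does the end differ in energy from the start?

I take the shape first. The twist about C6-C1 reads 3° at the transition state, against about 60° at the start and about 75° at the end. The dihedral angle C4-C6-C1-C3 measures -174° at the saddle point. At the transition state, where C4 meets C2, C5···H2 is down to 2.13 Å. On the edge where C11 faces C3, the closest contact at the transition state is H7···O10 at 2.00 Å. I check the frame around the axis. C6-C1 moves from 1.48 Å through 1.50 Å at the saddle to 1.48 Å. The angle C4-C6-C1 moves from 129° through 123° at the saddle to 130°. I look at the acid group too. A turn about C5-C4 comes with the motion. The potential mimics ωB97M-V in def2-TZVPD.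

I come to the energies now. Barriers start from the starting form, in gas-phase electronic energy. I read a 15.7 kcal/mol barrier for this passage. One initial conformer lies behind the barrier. The end lies at 0.1 kcal/mol against the start, which counts as level. The passage with C4 facing C3 was not computed.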